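In the reaction as drawn, `C[C@@H]1[C@@H](CO)[C@H:9]2[C:2](=O)[O:6][C@@H:8]1[CH:3]=[CH:1]2>>O=[C:2]=[O:6].C[C@@H]1[C@@H](CO)[CH:9]=[CH:1][CH:3]=[CH:8]1`, a ring carbon bearing a hydroxymethyl group stands next to C9, and a ring carbon bearing a methyl group stands next to C8. The step drawn here, read from left to right, is a retro-Diels-Alder loss of carbon dioxide from the bicyclic adduct of a 2-pyrone and an alkene. The reactant `C[C@@H]1[C@@H](CO)[C@@H:9]2[CH:1]=[CH:3][C@H:8]1[O:6][C:2]2=O` has C9 and C8 as its two bridgeheads, each carrying one hydrogen. Three two-atom bridges join them: the ester bridge of C2 and O6, with C2 also carrying the carbonyl oxygen; the alkene bridge of C1 and C3, each carrying one hydrogen; and the saturated bridge of the two substituted ring carbons. C9 is bonded to the carbonyl carbon C2, and C8 to the ester oxygen O6. Two molecules stand on the product side. One is carbon dioxide, `O=[C:2]=[O:6]`, whose carbon is C2 and one of whose oxygens is O6. The other is the cyclohexadiene `C[C@H]1[CH:8]=[CH:3][CH:1]=[CH:9][C@@H]1CO`, a six-membered carbocycle with the hydroxymethyl and methyl groups on its two adjacent saturated carbons. C9-C2 breaks, and C8-O6 breaks. C9-C1 rises to a double bond, as does C3-C8, while C1-C3 drops to a single bond. O6-C2 rises to a double bond. Electronic energies in the gas phase are used throughout; each reaction energy is taken between the separate, relaxed molecules of the two sides; both levels are run on one set of geometries, from B3LYP-D3(BJ)/def2-SVP. This step's reaction energy reads -5.8 kcal/mol at B3LYP/def2-SVP and -0.1 kcal/mol at B3LYP-D3(BJ)/def2-SVP: the reaction energy shifts by +5.7 kcal/mol. For this class (384 counted steps), the median shift is +6.2 kcal/mol and eight of ten fall between +5.5 kcal/mol and +7.2 kcal/mol; this step, one of those counted, lies inside that span. For a further step in this class, add 6.2 kcal/mol to the value at B3LYP/def2-SVP, and the result estimates that step's reaction energy at B3LYP-D3(BJ)/def2-SVP, with a margin of 1.0 kcal/mol, that span's farthest reach from its median; that margin is on the change of level alone. Worked on this step, -5.8 kcal/mol plus 6.2 kcal/mol makes 0.4 kcal/mol; the value computed at B3LYP-D3(BJ)/def2-SVP is -0.1 kcal/mol, 0.5 kcal/mol away, inside the margin.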